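`CC(C)(C)[C:8]1=[CH:2][C@@H:5]2[O:10][C:7](=O)[C@@:3]1(Cl)[CH:6]=[CH:9]2>>O=[C:7]=[O:10].CC(C)(C)[c:8]1[c:3](Cl)[cH:6][cH:9][cH:5][cH:2]1`

`CC(C)(C)[C:8]1=[CH:2][C@@H:5]2[O:10][C:7](=O)[C@@:3]1(C(F)(F)F)[CH:6]=[CH:9]2>>O=[C:7]=[O:10].CC(C)(C)[c:8]1[c:3](C(F)(F)F)[cH:6][cH:9][cH:5][cH:2]1`

Taken from left to right as drawn, the one reaction is a retro-Diels-Alder loss of carbon dioxide from the bicyclic adduct of a 2-pyrone and an alkyne and so is the other.

One change separates the two drawings: the chloro member has a chlorine atom on C3, and the trifluoromethyl member has a trifluoromethyl group there, bound through its carbon. Otherwise the two are drawn alike, and what I note next goes for both.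

Left-hand side: one bicyclic molecule, with C3 and C5 as its bridgeheads and three bridges between them, namely C8 and C2, C6 and C9, C7 and O10. Right-hand side: two molecules. One is carbon dioxide, made of C7, its carbonyl oxygen and O10. The other is a benzene ring of C2, C3, C5, C6, C8 and C9, with the tert-butyl group on C8.

Gone on the right: C3-C7 and C5-O10, the two single bonds that tie the bridge of C7 and O10 to the bridgeheads. New on the right: O10-C7 rises to a double bond, and C3-C6, C3-C8, C9-C5 and C5-C2 gain double-bond character. These four ring bonds of the benzene stand beside C6-C9 and C8-C2, which are drawn double on the left.

Now the changed group. It sits directly on an atom whose bonds change. On the left, C3 is a bridgehead bonded to the group, C6, C7 and C8; on the right, C3 is a ring carbon bearing the group between C6 and C8.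

Either member's reaction energy is a difference between the separate, relaxed molecules of the two sides: right-hand side less left-hand side; neither the kind of energy nor the medium changes: each number is an electronic reaction energy in the gas phase; a difference of 1.0 kcal/mol or less is too close to call; above that, the lower reaction energy is the more negative or less positive one; reactants and products keep the structures optimised at B3LYP-D3(BJ)/def2-SVP, at whichever level their energy is computed.

For the reaction energy at B3LYP-D3(BJ)/def2-SVP the calculation returns -49.1 kcal/mol for the chloro member and -46.2 kcal/mol for the trifluoromethyl member, so that the chloro member lies 2.9 kcal/mol lower.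

At B3LYP-D3(BJ)/def2-TZVP, -54.9 kcal/mol is computed as the reaction energy of the chloro member, -52.7 kcal/mol as that of the trifluoromethyl member; the difference comes to 2.2 kcal/mol, and the lower value belongs to the chloro member.

Run the trifluoromethyl member's reaction forwards and the chloro member's backwards, on paper: the energy of that exchange is the trifluoromethyl member's reaction energy less the chloro member's.

Between B3LYP-D3(BJ)/def2-SVP and B3LYP-D3(BJ)/def2-TZVP the shifts in reaction energy are -5.8 kcal/mol for the chloro member, -6.5 kcal/mol for the trifluoromethyl member; the difference was +2.9 kcal/mol and becomes +2.2 kcal/mol: a change of 0.7 kcal/mol.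

In this class, where 326 pairs of 245 reactions are counted, signs aside, the median is 5.4 kcal/mol for a reaction energy's shift and 0.3 kcal/mol for a difference's change, and 0.5 kcal/mol bounds the change in eight pairs out of ten; ranking is possible at B3LYP-D3(BJ)/def2-SVP for 247 pairs: at B3LYP-D3(BJ)/def2-TZVP the ranking comes out the same in 228, opposite in none, too close to call in 19; that count includes this pair.

If the pair is a new one of this class, take the difference as it stands at B3LYP-D3(BJ)/def2-SVP and use that value at B3LYP-D3(BJ)/def2-TZVP: eight pairs out of ten stay within 0.5 kcal/mol; in 228 of the 247 ranked pairs the lower member stays the same; single reaction energies are shifted at least twice as much, 5.4 kcal/mol against 0.3 kcal/mol in the median; what is measured is the change of level, not the error of either level.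

In this pair the difference changes by 0.7 kcal/mol, outside the rule's 0.5 kcal/mol; at B3LYP-D3(BJ)/def2-SVP as at B3LYP-D3(BJ)/def2-TZVP, the lower reaction energy belongs to the chloro member.

How often such an estimate holds was counted on some computed cases of the class; for further cases it may hold less often.

On the same geometries the more reliable ωB97M-V/def2-TZVP gives reaction energies of -45.1 kcal/mol for the chloro member and -42.3 kcal/mol for the trifluoromethyl member.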